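`C/[N:6]=[C:8](\c1ccccc1)[O:4][c:1]1ccccc1`

The question is how the phenyl ring on O4 of `C/[N:6]=[C:8](/[O:4][c:1]1ccccc1)c1ccccc1` passes to N6 to give `CN(C(=O)c1ccccc1)c1ccccc1`, and what the calculation says about the path of that move.

The bond to be made is C1-N6 and the bond to be broken is C1-O4. C1 is the ring carbon through which the migrating phenyl group is attached, and in `C/[N:6]=[C:8](\c1ccccc1)[O:4][c:1]1ccccc1` it is bonded to O4. O4 is in turn bonded to C8, and C8 carries a second phenyl ring and is double-bonded to N6, which bears a methyl group. In `C[N:6]([C:8](c1ccccc1)=[O:4])[c:1]1ccccc1` the migrating ring stands on N6, and N6 now has three neighbours: the methyl group, C1 and C8. O4 has only one neighbour left, C8. Two further bonds change their order in the same step: O4-C8 rises to a double bond and C8-N6 drops to a single bond. C8 has three neighbours at both ends of the reaction: N6, O4 and its phenyl ring. The methyl group stays on N6, and the phenyl ring on C8 stays where it is. One molecule goes in and one comes out, so this is a rearrangement, and both bonds that are made or broken end at the same carbon, C1.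

Three things are open. How high is the barrier? Where on the path does the transition state lie? And do C1-N6 and C1-O4 change together or one after the other?

In what follows, the level is B3LYP-D3(BJ)/def2-SVP in the gas phase and the energies are given in electronic energy, unless something else is named; a barrier is counted from the minimum at the reactant end of the path. As for the bonds, by bond order is meant the Wiberg bond order in the IAO basis.

The atoms to watch along the path are C1, N6 and O4, the three that the migrating ring connects. 1% into the stretch of the path in which the bonds change, the electronic energy at B3LYP-D3(BJ)/def2-SVP in the gas phase stands at 18.5 kcal/mol above the minimum at the reactant end of the path; C1-N6 is 2.24 Å long (bond order 0.06), C1-O4 is 1.43 Å long (0.93).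

Next comes the saddle point, the top of the climb. The calculation arrives at a barrier in electronic energy above the minimum at the reactant end of the path at B3LYP-D3(BJ)/def2-SVP in the gas phase that comes to 39.3 kcal/mol. Beside it stands a barrier in electronic energy above the minimum at the reactant end of the path at ωB97M-V/def2-TZVP//B3LYP-D3(BJ)/def2-SVP in the gas phase that comes to 40.2 kcal/mol.

As for the place of this saddle point, the transition state lies at 40% of the stretch of the path in which the bonds change, and judged by how far the bond changes have come, the transition state is central.

Beyond the saddle point, on the way to the product end, the same two bonds at C1 are the ones to look at again. 51% into the stretch of the path in which the bonds change, the electronic energy at B3LYP-D3(BJ)/def2-SVP in the gas phase stands at 35.9 kcal/mol above the minimum at the reactant end of the path; C1-N6 is 1.72 Å long (bond order 0.69), C1-O4 is 1.80 Å long (0.40).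

The open question left concerns the timing of these two bonds. C1-N6 reaches half of its change at 41% of the stretch of the path in which the bonds change, and C1-O4 reaches half of its change at 46% of that stretch. For the reaction as a whole, along the path the bonds change in one stage.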